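Three bonds have to be made or broken in `CCC[CH-:2][N+:3](C)(C)[CH2:7][CH3:8]>>CCC[CH2:2][N:3](C)C.[CH2:7]=[CH2:8]`: H8-C2 forms, H8-C8 and C7-N3 break. The step drawn here, read from left to right, is an alpha',beta elimination of a free ammonium ylide over five centres, the ylide carbon taking the beta hydrogen, giving an alkene and a tertiary amine. The reactant `CCC[CH-:2][N+:3](C)(C)[CH2:7][CH3:8]` is one molecule with formal charges on two adjacent atoms: C2 bears the negative charge, N3 the positive. C2 also carries a propyl chain and one hydrogen. N3 carries two methyl groups and an ethyl group, bonded through C7, whose neighbour C8 is a methyl end holding H8 and two further hydrogens. C8-C7 rises to a double bond. What is new in the tertiary amine `CCC[CH2:2][N:3](C)C` is a second hydrogen on C2, H8, with both formal charges gone and N3 bonded to three carbons; C7 and C8 make up the alkene `C=C`. In this class one molecule passes through the saddle point; its barriers here are measured from the reactant at its lowest located minimum, at B3LYP-D3(BJ)/def2-SVP, gas phase, on that level's own geometries and harmonic frequencies. Zero-point energy is what a molecule's vibrations keep at absolute zero; a barrier takes in its change from starting point to saddle point. With zero-point energy the barrier of this step reads 3.5 kcal/mol, in electronic energy 5.5 kcal/mol: they differ by the correction, -2.0 kcal/mol. Over 35 counted steps of the class: a median correction of -3.2 kcal/mol, -4.0 kcal/mol to -1.6 kcal/mol for four in five; this step's correction lies inside that range. On a further step of the class take 3.2 kcal/mol off the electronic barrier and keep a margin of 1.6 kcal/mol: that held in at least four of five counted steps. What the median correction gives here, 2.3 kcal/mol, misses the computed 3.5 kcal/mol by 1.2 kcal/mol: inside the margin. This step's electronic barrier is better taken from ωB97M-V/def2-TZVP, which on the same geometries gives 14.3 kcal/mol.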